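`COC(OC)[CH2:1]/[CH:11]=[CH:9]\[CH:7]=[CH:2]/[CH:8]=[CH2:4]`

H1-C4 forms and H1-C1 breaks, and the whole change stands in this drawing: `COC(OC)[CH2:1]/[CH:11]=[CH:9]\[CH:7]=[CH:2]/[CH:8]=[CH2:4]>>COC(OC)\[CH:1]=[CH:11]/[CH:9]=[CH:7]\[CH:2]=[CH:8]/[CH3:4]`. As drawn, from left to right, this step is a [1,7]-sigmatropic hydrogen shift.

The reactant is an open chain with no ring anywhere. Its skeleton starts at an acetal carbon that carries two methoxy groups and one hydrogen. That carbon is joined to C1, a methylene carbon holding H1 and a second hydrogen. From C1 the chain runs through C11, C9, C7, C2 and C8 to C4, which makes seven carbons from C1 to C4, counting both of them. Three double bonds lie along this stretch: C11-C9, C7-C2 and C8-C4. C11-C9 and C7-C2 are drawn cis. C8-C4 is a terminal double bond, with C4 a methylene end that bears two hydrogens and no substituent. C1 is the one saturated carbon of the seven, and it stands between the acetal carbon and the triene.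

H1 has to leave C1 and arrive at C4, at the other end of the chain. H1-C1 breaks and H1-C4 forms, one bond each. Along the chain, C1-C11, C9-C7 and C2-C8 each rise to a double bond. C11-C9, C7-C2 and C8-C4 each drop to a single bond. The acetal carbon and its two methoxy groups keep every bond they have. What is new in the product is a methyl group at C4, which holds the former H1, and a doubly bonded C1 carrying one hydrogen and the acetal carbon, with its three double bonds drawn cis.

Gas phase, electronic energies, barriers from the reactant at its lowest located minimum; the geometries come from B3LYP-D3(BJ)/def2-SVP. +6.5 kcal/mol: by so much this step's barrier moves from B3LYP-D3(BJ)/def2-SVP, 22.1 kcal/mol, to ωB97M-V/def2-TZVP, 28.6 kcal/mol. Its class, 151 steps computed alike, has a median of +6.5 kcal/mol for that change, with eight of ten from +5.7 kcal/mol to +7.3 kcal/mol: this step lies inside that span. In eight of ten or more of these steps the class's median, added to the barrier at B3LYP-D3(BJ)/def2-SVP, gave the barrier at ωB97M-V/def2-TZVP to within 0.8 kcal/mol: on a next step of the class computed alike allow for that much. For this step too the sum came within the allowance: 28.6 kcal/mol, 0.0 kcal/mol from its barrier at ωB97M-V/def2-TZVP.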